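`N/[N:9]=[NH+:7]\[C-:6](N)N.[CH4:1]`

The bonds to be made and broken, C6-C1, N9-H1 and C1-H1, stand in the labelled reaction `N/[N:9]=[NH+:7]\[C-:6](N)N.[CH4:1]>>N[NH:9][NH:7][C:6](N)(N)[CH3:1]`. The bonds that change in this step: a carbon-carbon bond forms, a hydrogen-nitrogen bond forms, a carbon-hydrogen bond breaks and a nitrogen-nitrogen double bond becomes a single bond; the members of its class, steps that start from two molecules, drawn from a public data set and recomputed here, share this pattern. The class takes in which changing bonds share an atom and leaves out all else in a structure; in size the members go up to 9 non-hydrogen atoms. One reactant, `N/[N:9]=[NH+:7]\[C-:6](N)N`, is an open chain of one carbon and three nitrogen atoms. C6 is its carbon end: it bears two amino groups and a negative formal charge, and a single bond joins it to N7. N7 carries one hydrogen and a positive formal charge, which leaves the molecule neutral overall, and a double bond joins it to N9. N9 bears the terminal amino group of the chain and no hydrogen. The other reactant, `[CH4:1]`, is methane, with C1 at its centre and H1 as one of its four hydrogens. The C1-H1 bond breaks, the C6-C1 bond forms at the carbon end of the chain, and the N9-H1 bond forms at the nitrogen that carries the terminal amino group. In the product, `N[NH:9][NH:7][C:6](N)(N)[CH3:1]`, C6 is uncharged and bears a methyl group, C1, beside N7 and its two amino groups. N7 is neutral, and N9 bears the former H1 and a single bond to each nitrogen neighbour. In this class two molecules meet at the saddle point; its barriers here are measured from the separated molecules, at B3LYP-D3(BJ)/def2-SVP, gas phase, on that level's own geometries and harmonic frequencies. No vibration is ever at rest; what all of them keep at absolute zero is the zero-point energy, and its change enters the barrier. -0.4 kcal/mol: that is the correction of this step, whose barrier is 25.9 kcal/mol in electronic energy and 25.5 kcal/mol with zero-point energy. Counted over 36 of the class's steps, the correction has a median of -1.1 kcal/mol; the middle four fifths reach from -2.0 kcal/mol to -0.4 kcal/mol; the step told here lies at the upper end of that range. On a further step of the class take 1.1 kcal/mol off the electronic barrier and keep a margin of 0.9 kcal/mol: that held in at least four of five counted steps. On this step the rule predicts 24.8 kcal/mol, the calculation finds 25.5 kcal/mol, 0.7 kcal/mol away, inside the margin.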